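`CCC/[N:9]=[C:8](\C)[CH:1]=[C:4](C)[CH3:5]>>CCC[NH:9]/[C:8](C)=[CH:1]\[C:4](C)=[CH2:5]`

`C[C:4]([CH3:5])=[CH:1]/[C:8](C)=[N:9]/c1ccc(F)cc1>>C[C:4](=[CH2:5])/[CH:1]=[C:8](/C)[NH:9]c1ccc(F)cc1`

As drawn, from left to right, either reaction is a [1,5] sigmatropic shift of hydrogen from a methyl group, cis to the imine carbon and facing the lone pair of nitrogen, to the nitrogen of a 1-azadiene, giving a dienamine.

The single change between the two structures is the group on N9: a propyl chain in the propyl member, a 4-fluorophenyl ring in the 4-fluorophenyl member. The remainder of the two molecules is identical. Each reactant has N9 doubly bonded to C8, and C8 carries a methyl group and is joined to C1. C1 is doubly bonded to C4, which bears two methyl groups; one of these is C5, the carbon that holds H5. In both reactions H5 passes from C5 to N9: the H5-C5 bond breaks and the H5-N9 bond forms in the same step. Along the chain between these atoms, C8-N9 drops to a single bond, C1-C8 rises to a double bond, C4-C1 drops to a single bond and C5-C4 rises to a double bond. The varied group stands on N9 itself, the atom that takes up H5. In the propyl member the terminal methylene of the chain is bonded to N9; in the 4-fluorophenyl member a ring carbon is bonded to N9, with fluorine para to that carbon. Each product has N9 bonded to the former H5, to C8 and to its group, while C4 carries one methyl group and the methylene carbon C5.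

No structure is optimised anew for either level: the geometries are those of B3LYP-D3(BJ)/def2-SVP; both members' barriers are counted from the reactant at its lowest located minimum; which barrier is the lower is said only for gaps over 1.0 kcal/mol; every barrier below is an electronic energy in the gas phase. At B3LYP/def2-SVP, the propyl member has a barrier of 24.2 kcal/mol and the 4-fluorophenyl member one of 25.5 kcal/mol: the two lie 1.3 kcal/mol apart, and the propyl member has the lower barrier. For the propyl member the barrier at B3LYP-D3(BJ)/def2-SVP is 23.6 kcal/mol, for the 4-fluorophenyl member it is 24.9 kcal/mol, a gap of 1.3 kcal/mol with the propyl member as the lower. With the change of level the propyl member's barrier moves by -0.6 kcal/mol and the 4-fluorophenyl member's by -0.6 kcal/mol; the gap, the 4-fluorophenyl member's barrier less the propyl member's, stays at +1.3 kcal/mol: unchanged to the tenth. Taking the counted pairs of the class together, 188 pairs of 146 reactions, 0.6 kcal/mol is the median size of a barrier's move and 0.2 kcal/mol that of a gap's; eight of ten gaps move by 0.4 kcal/mol or less; of the 112 pairs whose gap is called at B3LYP/def2-SVP, the order at B3LYP-D3(BJ)/def2-SVP is the same in 102, the reverse in none and too close to call in 10; this pair is one of those counted. Turning to a further pair of the class, the gap at B3LYP/def2-SVP stands for the gap at B3LYP-D3(BJ)/def2-SVP, give or take 0.4 kcal/mol in eight cases of ten; against a gap's 0.2 kcal/mol, a barrier's own median move is 0.6 kcal/mol: twice as much or more; how true either level is lies outside these numbers. Worked on this pair: a move of 0.0 kcal/mol, within the allowance of 0.4 kcal/mol; the order of the two holds, with the propyl member the lower at B3LYP/def2-SVP as at B3LYP-D3(BJ)/def2-SVP.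

How often such an estimate holds was counted on some computed cases of the class; for further cases it may hold less often.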